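`C[CH2:7][OH:5].COC[N:4]=[CH2:3]`

What sits on the reacting atoms? In the alcohol, C7 carries a methyl group, the oxygen O5 and the hydrogen H7, and O5 carries H5. In the imine, C3 is a methylene end, and N4 carries a methoxymethyl group. The step as drawn is `C[CH2:7][OH:5].COC[N:4]=[CH2:3]>>C[CH:7]=[O:5].COC[NH:4][CH3:3]`. As drawn, from left to right, this step is an uncatalysed transfer of two hydrogens from an alcohol to an imine.

What must change? Two bonds form, H7-C3 and H5-N4, and two break, H7-C7 and O5-H5. C7-O5 gains double-bond character, and C3-N4 drops to a single bond.

What should such a step cost, judged from the structures alone? The forecaster reasoned that the pair had no real catalysis to draw on. It expected the barrier of a neutral, cyclic double shift of hydrogen, with one hydrogen passing between two carbons and the other between heteroatoms. And where should the step end? The forecaster reasoned that turning the alcohol into its carbonyl product would cost energy. It thought an imine double bond weaker than a carbonyl double bond, so it expected saturation of the imine to release more than that cost. The net result should be moderately downhill.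

A number means little until its terms are fixed. The setting, unless another is named: electronic energy, ωB97M-V/def2-TZVP//B3LYP-D3(BJ)/def2-SVP, the gas phase, with a barrier measured from the separated molecules.

How high, then, is the saddle point? The calculation arrives at a barrier that comes to 28.4 kcal/mol in electronic energy above the separated molecules at ωB97M-V/def2-TZVP//B3LYP-D3(BJ)/def2-SVP in the gas phase. Concerning that height, the blind forecast of 34.0 kcal/mol for the barrier in electronic energy above the separated molecules at ωB97M-V/def2-TZVP//B3LYP-D3(BJ)/def2-SVP in the gas phase was 5.6 kcal/mol too high.

A sceptic asks next where the count begins. The two partners form a complex at the reactant end of the path, and this minimum is a starting point of its own. From there the climb comes out as a barrier that comes to 35.5 kcal/mol in electronic energy above the complex of the two partners at ωB97M-V/def2-TZVP//B3LYP-D3(BJ)/def2-SVP in the gas phase. How far apart do the two zeros lie on the level of the geometries? Counted from the complex of the two partners the barrier in electronic energy at B3LYP-D3(BJ)/def2-SVP in the gas phase is 12.0 kcal/mol higher than counted from the separated molecules. The depth of the complex is no sharp number here: in a double-zeta basis close partners borrow each other's basis functions, and that lowers both the complex and the transition state by a few kcal/mol against the separated molecules.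

Does the answer also depend on the method? On the geometries optimised at B3LYP-D3(BJ)/def2-SVP, the saddle point's and those of the minima on both sides, the barrier in electronic energy above the separated molecules in the gas phase comes to 16.8 kcal/mol at B3LYP-D3(BJ)/def2-SVP, 25.2 kcal/mol at B3LYP/6-31G(d), 19.0 kcal/mol at B3LYP-D3(BJ)/6-31G(d), 24.7 kcal/mol at M06-2X/6-31G(d) and 28.4 kcal/mol at ωB97M-V/def2-TZVP. Each alternative can be set against the level of the geometries. In electronic energy in the gas phase, the change from B3LYP-D3(BJ)/def2-SVP to B3LYP/6-31G(d)//B3LYP-D3(BJ)/def2-SVP raises the barrier, counted from the separated molecules, by 8.4 kcal/mol. Next, in electronic energy in the gas phase, the change from B3LYP-D3(BJ)/def2-SVP to B3LYP-D3(BJ)/6-31G(d)//B3LYP-D3(BJ)/def2-SVP raises the barrier, counted from the separated molecules, by 2.2 kcal/mol. Last, in electronic energy in the gas phase, the change from B3LYP-D3(BJ)/def2-SVP to M06-2X/6-31G(d)//B3LYP-D3(BJ)/def2-SVP raises the barrier, counted from the separated molecules, by 7.9 kcal/mol.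

Where does the step lead? It ends with a reaction energy of -11.1 kcal/mol in electronic energy between the separate, relaxed molecules of the two sides at ωB97M-V/def2-TZVP//B3LYP-D3(BJ)/def2-SVP in the gas phase. The blind forecast of -8.0 kcal/mol for the reaction energy in electronic energy between the separate, relaxed molecules of the two sides at ωB97M-V/def2-TZVP//B3LYP-D3(BJ)/def2-SVP in the gas phase was 3.1 kcal/mol too high. The path has a reaction energy of -7.9 kcal/mol in electronic energy between the minima at the two ends of the path at ωB97M-V/def2-TZVP//B3LYP-D3(BJ)/def2-SVP in the gas phase. It also has a reaction energy of -7.7 kcal/mol in electronic energy between the minima at the two ends of the path at B3LYP-D3(BJ)/def2-SVP in the gas phase.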